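The forecaster's first thought on seeing this board was of charge: `c1ccc(cc1)CCC[N:2]1C[C@@H](C[C@@H]1C(O)=O)n1cc(-c2ccc(cc2)C(NO)=O)nn1.C[CH2:3][Br:6]>>C[CH2:3][N@@+:2]1(CCCc2ccccc2)C[C@H](n2cc(-c3ccc(C(=O)NO)cc3)nn2)C[C@@H]1C(=O)O.[Br-:6]`. What happens here is a displacement of halide from an alkyl halide by a tertiary amine. Let us read the drawing slowly. N2 is a ring nitrogen bearing the phenylpropyl chain, and the ring carbon next to it carries the carboxylic acid group. C3 is the methylene carbon of the bromoethane, bonded to Br6. N2-C3 forms and C3-Br6 breaks.

The forecaster reasoned that making a cation and an anion from two neutral partners would be costly. It expected a late transition state with much of the charge in place. The forecaster thought the groups around N2 would hinder the attack. The forecaster argued that the carboxylic acid group would draw electron density from the nitrogen. It assumed the methyl group of the bromoethane would add some hindrance as well. The forecaster expected help too. It reasoned that the acid hydrogen might turn toward the leaving bromide and ease the climb. The large molecule should also cushion the ion pair. The forecaster judged that contacts between the two partners in the reference state would give some of that help back. It concluded that the barrier should sit somewhat under its first estimate.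

For the geometry, the forecaster expected a strong stretch of C3-Br6 at a late transition state. The assistance from the acid hydrogen should temper that stretch a little. N2-C3 should remain well above its final length. The forecaster reasoned that the groups on N2 would keep the nitrogen from closing in too far.

Now we turn to the calculation. The energies and coordinates rest on OrbMol v2, which is a neural network potential. For the energies on our board, counting starts at the two partners' complex, in gas-phase electronic energy, save where noted.

How high is the climb? We find a barrier that comes to 32.1 kcal/mol. The blind guess of 26.0 kcal/mol for the barrier lies 6.1 kcal/mol under the calculated value. The path started from one initial conformer.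

Next we look at the saddle point itself. For the bonds, the charges and the Wiberg bond orders are from GFN2-xTB. Across the reacting carbon we have N2-C3-Br6 at 160° at the saddle point. Between the partners, the substrate has given up charge at the transition state and the bromoethane has taken up charge at the saddle point.

Let us take the bond to bromine. In the reactants we see C3-Br6 measuring 1.95 Å at the start of the path. The optimised saddle point shows C3-Br6 measuring 2.54 Å at the saddle. The forecast of 2.50 Å for C3-Br6 is 0.04 Å shorter than the calculated value. This bond carries a bond order of 0.52 for C3-Br6.

That leaves the bond to nitrogen. The saddle point gives a bond order of 0.36 for N2-C3. In the product we have an N2-C3 distance of 1.52 Å at the end of the path. Back at the saddle point, the computed structure has an N2-C3 separation of 1.95 Å in the transition structure. The guess of 2.10 Å for N2-C3 is 0.15 Å longer than the calculated value. The potential was built to copy ωB97M-V with def2-TZVPD.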